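Notes to self, starting from the groups at the reacting atoms of `N#C[C:5]1=[C:8](c2ccc(Br)cc2)[C@H:7]2[CH:4]=[CH:1][C@@H:6]1O2`. C5 carries a cyano group and C8 carries a phenyl ring with bromine para to the point of attachment; neither of these two alkene carbons has a hydrogen. C6 and C7 are the bridgehead carbons, each with one hydrogen and a bond to the bridging oxygen. C1 and C4 are the carbons of the second ring alkene, with one hydrogen on each.

The whole step, labelled: `N#C[C:5]1=[C:8](c2ccc(Br)cc2)[C@@H:7]2O[C@H:6]1[CH:1]=[CH:4]2>>N#C[C:5]#[C:8]c1ccc(Br)cc1.o1[cH:7][cH:4][cH:1][cH:6]1`. As drawn, from left to right, this step is a retro-Diels-Alder loss of an alkyne from a 7-oxanorbornadiene to a furan.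

The reactant is bicyclic, a six-membered carbon ring spanned by one oxygen bridge. The product side has two separate molecules. One is the alkyne `N#C[C:5]#[C:8]c1ccc(Br)cc1`, with the cyano group on C5 and the bromophenyl ring on C8. The other is unsubstituted furan, `[cH:1]1[cH:4][cH:7]o[cH:6]1`, a five-membered ring of one oxygen and four carbons, each carbon bearing one hydrogen. Two bonds break: C7-C8 and C6-C5. These are the links between the bridgeheads and the substituted alkene carbons. The product side has no new connection between atoms; what is new there is the multiplicity of bonds already present. C7-C4 rises to a double bond. C1-C6 rises to a double bond. C4-C1 drops to a single bond. C5-C8, double in the reactant, is a triple bond in the alkyne. In furan, C6 and C7 are the carbons bonded to oxygen.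

One set of geometries, optimised at B3LYP-D3(BJ)/def2-SVP, serves both levels; each reaction energy is taken between the separate, relaxed molecules of the two sides; electronic energies in the gas phase are used throughout. From M06-2X/def2-TZVP to ωB97M-V/def2-TZVP this step's reaction energy goes from 12.5 kcal/mol to 17.8 kcal/mol: the reaction energy shifts by +5.3 kcal/mol. For this class (242 counted steps), the shift has its median at +4.5 kcal/mol; +3.7 kcal/mol to +5.5 kcal/mol holds eight of ten; among those counted, this step lies inside that span. Given a further step of the class, the reaction energy at ωB97M-V/def2-TZVP is estimated as the one at M06-2X/def2-TZVP plus 4.5 kcal/mol, allowing 1.0 kcal/mol, that span's farthest reach from its median; the margin is on the shift between the two levels alone, not on how accurate either level is. For this step the rule yields 12.5 kcal/mol plus 4.5 kcal/mol, that is 17.0 kcal/mol; the calculation at ωB97M-V/def2-TZVP has 17.8 kcal/mol; the difference, 0.8 kcal/mol, is inside the margin.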